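Which bonds have to be made and broken in `C[S@@:3]([CH2:7][C:5](c1ccccc1Cl)=[CH2:1])=[O:6]>>C[S:3][O:6][CH2:1][C:5](c1ccccc1Cl)=[CH2:7]`? C1-O6 is the new bond, and C7-S3 breaks. Nothing enters and nothing leaves: reactant and product hold the same atoms, and one molecule rearranges.

As drawn, from left to right, this step is a [2,3]-sigmatropic rearrangement of an allylic sulfoxide or selenoxide (the Mislow-Evans type).

What is the reactant? It is a sulfoxide. S3 carries a methyl group, the oxygen O6 and the methylene carbon C7. C7 is joined to C5, and C5 is an alkene carbon. It holds the methylene end C1 through a double bond, and it also holds a phenyl ring. That ring bears a chlorine atom at an ortho position, on the ring carbon next to the one bonded to C5.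

What is the product? S3 has two neighbours there, the methyl group and O6. O6 is bonded to S3 and to C1, so the chain runs from the methyl group through S3, O6 and C1 to C5. C5 still holds the chlorinated phenyl ring, and its double bond now goes to C7, which has become the methylene end.

What happens to the remaining bonds among the reacting atoms? C5-C7 rises to a double bond. C1-C5 drops to a single bond. S3-O6 drops to a single bond. The three carbons C1, C5 and C7 form one connected chain on both sides of the arrow, and the double bond moves from one side of C5 to the other.

What stands on the reacting atoms? C1 and C7 each carry two hydrogens on both sides of the arrow. C5 carries the phenyl ring on both sides, and the chlorine stands on that ring, on no reacting atom. S3 keeps its methyl group. The reactant is drawn with a defined configuration at S3, which bears three different groups there, and the product is drawn with none at S3.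

Which atoms carry all these changes? They are S3, O6, C1, C5 and C7. At the saddle point the reacting atoms form a ring of five atoms.

A bond's progress is the share made of its change in Wiberg bond order from end to end of the path; the energies, electronic, in the gas phase, at B3LYP-D3(BJ)/def2-SVP, count from the minimum at the reactant end of the path. This step's barrier is 13.1 kcal/mol and its reaction energy -8.2 kcal/mol. At the saddle point C1-O6 measures 2.04 Å (bond order 0.38) and C7-S3 measures 2.48 Å (bond order 0.36). There the two forming and breaking bonds have come 47% of their way on the mean; in its class, 43 steps computed alike, the median is 45% and eight of ten lie between 39% and 48%: this step lies at the upper edge of that span, within a point of its end. Up to a reaction energy of -10.6 kcal/mol, their median, these steps make up the more downhill half, with saddle points at a median of 42%; the other half at 47%: in this class the bonds have come less far at the saddle points of the more downhill steps; this step is of the less downhill half. Beside two other classes computed alike, from the most downhill on, each with its median reaction energy and the median of how far the bonds have come at its saddle points: 662 steps of the kind a 1,3-dipolar cycloaddition of a nitrile sulfide to an alkene: -34.8 kcal/mol, 27%; this step's own class, 43 steps: -10.6 kcal/mol, 45%; 51 steps of the kind a ring opening of an aziridine to an azomethine ylide: -1.2 kcal/mol, 58%. In this step's class the bonds have come within 6 points of the class's median in eight of ten or more of the steps: so much to allow for on a next step of the class; less far the more downhill that next step is. A basis as small as def2-SVP describes oxidised sulfur poorly. On the same geometries the more reliable ωB97M-V/def2-TZVP gives this step a barrier of 25.7 kcal/mol and a reaction energy of +2.9 kcal/mol. In electronic energy the step is therefore uphill, not downhill. At ωB97M-V/def2-TZVP the median reaction energy for this step's class would be about -2 kcal/mol in place of -10.6 kcal/mol. At ωB97M-V/def2-TZVP the median reaction energy for the 1,3-dipolar cycloaddition of a nitrile sulfide to an alkene would be about -45 kcal/mol in place of -34.8 kcal/mol. At ωB97M-V/def2-TZVP the median reaction energy for the ring opening of an aziridine to an azomethine ylide would be about +7 kcal/mol in place of -1.2 kcal/mol, so over half of the steps counted for it are uphill, not downhill. By experiment, the equilibrium between an allylic sulfoxide and its sulfenate usually lies on the side of the sulfoxide.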